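`N#Cc1c(N)nc(-c2ccccc2O)c[c:8]1[C@H:4]1[NH:1][CH2:6][CH2:2][CH2:3][CH2:7]1`

Start at the far end, at the hydroxyphenyl ring, whose hydroxyl group sits beside the bond to the pyridine ring. That pyridine ring carries an amino group and a cyano group, and the cyano-bearing carbon stands between the amino-bearing carbon and C8. From C8 a single bond leads to C4, and there the saturated ring begins. C4 is bonded to N1, which holds H1, and the moving part runs C4-C7-C3-C2-C6-N1. You asked how much it costs this ring to leave its chair. The motion is a piperidine ring moving out of its chair. C8 on C4 is equatorial and H1 on N1 is equatorial in the starting chair. The origin of both geometries and energies is OrbMol v2 (a neural network potential).

The forecaster took the familiar chair-to-twist-boat change of saturated rings as the baseline, with near-eclipsed ring bonds on the way and a half-chair-like highest point. Swapping a ring carbon for nitrogen removed some hydrogen contacts and eased torsion around N1, but the shorter carbon–nitrogen bonds seemed to offset part of that, leaving only a small reduction. H1 looked too small to matter. The pyridine ring on C4 was the main concern, yet it could stay pseudo-equatorial in the twist-boat and escape any severe axial penalty. Its hindered rotation beside the cyano-bearing carbon seemed likely to add a little to the barrier, while a favourable contact between N1 and the aromatic system might win a similar amount back in the end form. The distant hydroxyphenyl group was judged a spectator. The forecaster therefore settled on values near those of the parent ring.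

Now to the calculation. A chair stands at the start and a twist-boat at the end. The ring's puckering amplitude goes from 0.58 Å in the chair to 0.59 Å at the saddle point and to 0.74 Å in the twist-boat. At the transition state the sum of the three bond angles at N1 comes to 347°; it is about 335° in the chair and about 335° in the twist-boat. The zero is the starting minimum, with gas-phase electronic energy, save where noted. The path crosses a saddle point 8.5 kcal/mol above the start in electronic energy. One starting conformer underlies the barrier. The guess for the barrier in electronic energy, 10.3 kcal/mol, was 1.8 kcal/mol too high. The same crossing carries a free energy barrier of 8.3 kcal/mol at 298 K (low modes treated after Grimme). The potential imitates ωB97M-V/def2-TZVPD. Counted from the start, the final form is 5.0 kcal/mol higher in electronic energy. The forecast of 5.5 kcal/mol for end minus start in electronic energy turned out 0.5 kcal/mol too high. In free energy at 298 K, end minus start is 4.7 kcal/mol. The twist-boat then faces 3.5 kcal/mol in electronic energy for the reverse step. This is the first leg of a ring inversion; the way on to the other chair was not computed.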